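A: If I keep one saddle point and change the level of theory, what happens to the barrier number?

B: Start with the bonds to make and break, which you can read straight off `COCc1ccc[n:2]c1.[CH2:4]1[O:1][O:9]1>>COCc1ccc[n+:2]([O-:1])c1.[CH2:4]=[O:9]`: N2-O1 forms, O1-O9 breaks and O1-C4 breaks. On the left, `[CH2:4]1[O:1][O:9]1` is a ring of three atoms, C4, O1 and O9. The other partner, `COCc1ccc[n:2]c1`, has N2 in a six-membered ring that carries a methoxymethyl group, and that group stays untouched as drawn. On the right, O1 is bonded to N2 alone, with a positive formal charge on N2 and a negative one on O1. O9-C4 rises to a double bond, and `C=O` leaves as a molecule of its own.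

The step drawn here, read from left to right, is an oxidation of a pyridine at nitrogen to its N-oxide by a dioxirane.

The saddle point and the minima on both sides were optimised at B3LYP-D3(BJ)/def2-SVP, and every other level is a single point on those geometries. That leaves three questions. How high is the barrier at the level of the geometries? What does each other level give? How far does each value stand from the first one?

Unless something else is named, an energy here is an electronic energy at B3LYP-D3(BJ)/def2-SVP in the gas phase and a barrier is counted from the separated molecules. For this step, the starting value is a 10.0 kcal/mol barrier above the separated molecules, in electronic energy at B3LYP-D3(BJ)/def2-SVP in the gas phase. Now strip the dispersion term from the name of the level. That leaves a 13.2 kcal/mol barrier above the separated molecules, in electronic energy at B3LYP/def2-SVP//B3LYP-D3(BJ)/def2-SVP in the gas phase. Put the dispersion term back and change the basis set. The result is a 10.1 kcal/mol barrier above the separated molecules, in electronic energy at B3LYP-D3(BJ)/6-31G(d)//B3LYP-D3(BJ)/def2-SVP in the gas phase. Three further levels carry other functionals and other basis sets. The first of these comes to a 24.2 kcal/mol barrier above the separated molecules, in electronic energy at M06-2X/def2-TZVP//B3LYP-D3(BJ)/def2-SVP in the gas phase. Next stands a 14.5 kcal/mol barrier above the separated molecules, in electronic energy at PBE0-D3(BJ)/def2-TZVP//B3LYP-D3(BJ)/def2-SVP in the gas phase. The third gives a 16.3 kcal/mol barrier above the separated molecules, in electronic energy at ωB97X-D/6-311+G(d,p)//B3LYP-D3(BJ)/def2-SVP in the gas phase.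

Now look at the two ends of the step, taking the levels in the same order. The starting value here is a reaction energy of -34.5 kcal/mol between the separate, relaxed molecules of the two sides, in electronic energy at B3LYP-D3(BJ)/def2-SVP in the gas phase. With the dispersion term stripped, the calculation has a reaction energy of -33.8 kcal/mol between the separate, relaxed molecules of the two sides, in electronic energy at B3LYP/def2-SVP//B3LYP-D3(BJ)/def2-SVP in the gas phase. The change of basis set brings a reaction energy of -30.2 kcal/mol between the separate, relaxed molecules of the two sides, in electronic energy at B3LYP-D3(BJ)/6-31G(d)//B3LYP-D3(BJ)/def2-SVP in the gas phase. The three further levels give, in turn, a reaction energy of -27.1 kcal/mol between the separate, relaxed molecules of the two sides, in electronic energy at M06-2X/def2-TZVP//B3LYP-D3(BJ)/def2-SVP in the gas phase, a reaction energy of -30.8 kcal/mol between the separate, relaxed molecules of the two sides, in electronic energy at PBE0-D3(BJ)/def2-TZVP//B3LYP-D3(BJ)/def2-SVP in the gas phase and a reaction energy of -32.2 kcal/mol between the separate, relaxed molecules of the two sides, in electronic energy at ωB97X-D/6-311+G(d,p)//B3LYP-D3(BJ)/def2-SVP in the gas phase.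

That brings us back to the barrier and your third question, again in the same order. What does the dispersion term contribute? At B3LYP-D3(BJ)/def2-SVP, in electronic energy, the D3(BJ) dispersion term lowers the barrier, counted from the separated molecules, by 3.2 kcal/mol. And the change of basis set? With B3LYP-D3(BJ)/def2-SVP as the reference, B3LYP-D3(BJ)/6-31G(d)//B3LYP-D3(BJ)/def2-SVP moves the barrier, counted from the separated molecules, by no more than 0.1 kcal/mol, in electronic energy in the gas phase: the two values count as about the same. Now the three further levels, one at a time. With B3LYP-D3(BJ)/def2-SVP as the reference, M06-2X/def2-TZVP//B3LYP-D3(BJ)/def2-SVP gives a barrier, counted from the separated molecules, that is 14.2 kcal/mol higher, in electronic energy in the gas phase. With B3LYP-D3(BJ)/def2-SVP as the reference, PBE0-D3(BJ)/def2-TZVP//B3LYP-D3(BJ)/def2-SVP gives a barrier, counted from the separated molecules, that is 4.5 kcal/mol higher, in electronic energy in the gas phase. With B3LYP-D3(BJ)/def2-SVP as the reference, ωB97X-D/6-311+G(d,p)//B3LYP-D3(BJ)/def2-SVP gives a barrier, counted from the separated molecules, that is 6.3 kcal/mol higher, in electronic energy in the gas phase. Outside that comparison, ωB97M-V/def2-TZVP, which benchmarks usually find more accurate, gives this step a barrier of 20.8 kcal/mol on the same geometries.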